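What has to be known first is what is drawn: `[H]/[N:8]=[C:4](\C)CN(O)[C:2](=O)[CH3:9]>>C[C:4]1([CH3:9])CN(O)[C:2](=O)[NH:8]1`. The forecaster thought of this as a single concerted event that would combine two very different changes. It reasoned that N8 would attack the carbonyl carbon C2 and that the methyl carbon C9 would leave C2 and migrate to C4.

What does the drawing itself require? On the left, C4 carries a methyl group, a methylene link and a double bond to N8, which bears a hydrogen. The methylene link leads to a nitrogen with a hydroxyl group, and that nitrogen holds the acetyl group, with C2 as its carbonyl carbon and C9 as its methyl. On the right, C4 has two methyl groups, and C2 stands between two nitrogens and keeps its oxygen. The ring runs through C4, the methylene carbon, the hydroxyl-bearing nitrogen, C2 and N8, which makes five atoms. So N8-C2 forms, C4-C9 forms, C9-C2 breaks and C4-N8 drops to a single bond.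

Which of these changes should cost the most? The forecaster judged the addition of N8 to C2 to be the easy part. It expected the migration to dominate the cost. It reasoned that C9 would have to pass through a geometry bonded in part to both C2 and C4. It argued that an alkyl group had no lone pair or pi system to stabilise such a bridge, so the price would be large. It expected a barrier well beyond that of a simple cyclization.

What should the saddle point look like? The forecaster expected N8-C2 to be substantially formed, since addition should precede or accompany the difficult step. It pictured C9 roughly midway between C2 and C4, with C4-C9 partly made. It concluded that the transition state would lie in the middle of the path.

The height of the climb is the thing to settle now, and the terms come with it: the level is ωB97M-V/def2-TZVP//B3LYP-D3(BJ)/def2-SVP in the gas phase and the energies are given in electronic energy, unless something else is named; a barrier is counted from the minimum at the reactant end of the path. How high is the saddle point? Keeping the structures of the saddle point and of the minima on both sides as B3LYP-D3(BJ)/def2-SVP gave them, the barrier in electronic energy above the minimum at the reactant end of the path in the gas phase is 83.4 kcal/mol at B3LYP-D3(BJ)/def2-SVP, 86.3 kcal/mol at M06-2X/def2-TZVP and 84.3 kcal/mol at ωB97M-V/def2-TZVP. The blind forecast of 62.0 kcal/mol for the barrier in electronic energy above the minimum at the reactant end of the path at ωB97M-V/def2-TZVP//B3LYP-D3(BJ)/def2-SVP in the gas phase came out 22.3 kcal/mol too low. What lies at the other end of the path? The step carries a reaction energy in electronic energy between the minima at the two ends of the path at ωB97M-V/def2-TZVP//B3LYP-D3(BJ)/def2-SVP in the gas phase that comes to -18.2 kcal/mol. How do the bonds change along the way? Along the path the bonds change in one stage.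

The saddle point itself comes next. How long is the contact between C4 and C9? The optimised structure has C4-C9 measuring 2.42 Å at the transition state. The forecast of 2.15 Å for C4-C9 came out 0.27 Å too short. The path ends with C4-C9 measuring 1.53 Å at the product end of the path.

What of the ring closure? The saddle point shows N8-C2 measuring 1.58 Å at the transition state. The forecast of 1.50 Å for N8-C2 came out 0.08 Å too short, which counts as a hit. The path ends with N8-C2 measuring 1.38 Å at the product end of the path.

And the bond that is lost? The path begins with C9-C2 measuring 1.51 Å at the reactant end of the path, and the saddle point has C9-C2 measuring 2.04 Å at the transition state. That leaves C9 nearer to C2 than to C4, whereas the forecaster had pictured it roughly midway.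

Lengths alone leave open how far each bond has come, and that needs its own measure: the charges are IAO charges and the bond orders are of Wiberg's kind, in the IAO basis, at B3LYP-D3(BJ)/def2-SVP. The saddle point has a bond order of 0.22 for C4-C9 at the transition state, a bond order of 0.73 for N8-C2 and a bond order of 0.46 for C9-C2. The link between the former imine atoms stands at a bond order of 1.38 for C4-N8.

Where does the charge sit? The migrating carbon goes from -0.44 e on C9 at the reactant end of the path to -0.62 e on C9 at the transition state. The carbonyl carbon goes from 0.42 e on C2 at the reactant end of the path to 0.47 e on C2 at the transition state.

How do those bond orders read as progress? C4-C9 stands at 22% of its change in bond order. N8-C2 stands at 63% of its change in bond order. C9-C2 stands at 54% of its change in bond order. N8-C2 is further along than C4-C9 at the transition state. The three forming and breaking bonds have made 46% of their change in bond order on average at the transition state, with a synchronicity of 0.73 at the transition state. Concerning the place of the saddle point on the path, the blind forecast that the transition state would be central holds: the saddle point is central.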